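Which bonds change in `C[C@@H:9]1[CH:1]=[C:2](c2ccc(Cl)cc2)[CH2:6][S:8]1(=O)=O>>C/[CH:9]=[CH:1]/[C:2](c1ccc(Cl)cc1)=[CH2:6].O=[S:8]=O`, and what does the barrier of this step say for a next step of its class? The step drawn here, read from left to right, is a cheletropic loss of sulfur dioxide from a 3-sulfolene to a diene. C9-S8 and C6-S8 have to break, and these are the two bonds that are lost; no bond forms between atoms that were apart in the reactant. Three carbon-carbon bonds change their order along the chain C9, C1, C2, C6: C9-C1 rises to a double bond, C1-C2 drops to a single bond, and C2-C6 rises to a double bond. The reactant is a five-membered ring closed by S8, C9, C1, C2 and C6 in that order. S8 is the ring's sulfur and carries two oxygens, each drawn with a double bond. C9, one of the two carbons bonded to S8, bears a methyl group and one hydrogen, and it is a stereocentre as drawn. C6, the other carbon on S8, is a methylene group. Between them lies the ring's one double bond, C1-C2: C1 bears one hydrogen, and C2 bears a para-chlorophenyl group. The chlorine stands on that aryl ring opposite C2. In the open-chain product, the new double bond C9-C1 is drawn trans, with the methyl group on C9 and C2 on C1 on opposite sides, and C2-C6 is a terminal methylene double bond on the carbon that bears the aryl ring. S8 departs with its two oxygens as sulfur dioxide, a separate molecule. On geometries from B3LYP-D3(BJ)/def2-SVP throughout: electronic energies in the gas phase, with barriers from the reactant at its lowest located minimum. This step's barrier is 30.6 kcal/mol at M06-2X/def2-TZVP and 32.4 kcal/mol at ωB97M-V/def2-TZVP: it moves by +1.8 kcal/mol. For that change the class's median is +2.1 kcal/mol over 477 steps computed alike; eight of ten lie between +1.7 kcal/mol and +2.7 kcal/mol; this step lies inside that span. For a next step of this class computed alike: add the class's median to the barrier at M06-2X/def2-TZVP and allow for 0.6 kcal/mol: so near the sum came to the barrier at ωB97M-V/def2-TZVP in eight of ten or more of these steps. Held against this step: the sum, 32.7 kcal/mol, lies 0.3 kcal/mol from the barrier at ωB97M-V/def2-TZVP, 32.4 kcal/mol: inside the allowance.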